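Student: Which bonds change in this step, and what stands on each reacting atom once it is over?

Tutor: Read the groups off the drawing, `CC(C)[C-:6]([CH:4]=[CH2:8])[N+:2]#[C:3]C>>CC(C)[C:6]1=[CH:4][CH2:8][C:3](C)=[N:2]1`: C6 carries an isopropyl group, C3 carries a methyl group, and C8 is a methylene end with two hydrogens. The step drawn here, read from left to right, is a 1,5-electrocyclisation of a C-vinyl nitrile ylide.

Now take the reactant atom by atom. C6 bears the formal negative charge and has three neighbours: the isopropyl group, C4 of the vinyl group, and N2. N2 bears the formal positive charge and is triply bonded to C3, whose only other neighbour is the methyl group. The vinyl group consists of C4, with one hydrogen, doubly bonded to C8. Follow the heavy atoms along the chain C8, C4, C6, N2, C3 and you count five, with C8 and C3 at its two ends. Those two ends are the atoms that become bonded in this step.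

Hydrogens stay where they are: C4 has one and C8 has two on both sides of the arrow. The changes lie in the carbon skeleton and in N2-C3, which drops to a double bond. C3-C8 forms, and this new bond joins the methylene end of the vinyl group to the carbon that carries the methyl group. C4-C8 drops to a single bond, and C6-C4 rises to a double bond.

The product, `C[C:3]1=[N:2][C:6](C(C)C)=[CH:4][CH2:8]1`, is a neutral five-membered ring with one nitrogen. In it, C3 bears its methyl group and a double bond to N2, and C6 keeps the isopropyl group.

Both barriers are electronic energies in the gas phase, counted from the reactant at its lowest located minimum, on geometries from B3LYP-D3(BJ)/def2-SVP. At B3LYP/def2-SVP this step's barrier is 13.1 kcal/mol, at B3LYP-D3(BJ)/def2-SVP 12.7 kcal/mol: a move by -0.4 kcal/mol. That move has a median of -0.8 kcal/mol in its class (66 steps computed alike) and runs from -1.5 kcal/mol to -0.2 kcal/mol in eight of ten: this step lies inside that span. A next step of this class computed alike: its barrier at B3LYP/def2-SVP plus the class's median, give or take 0.7 kcal/mol, is what to expect at B3LYP-D3(BJ)/def2-SVP: it held in eight of ten or more of these steps. On this step itself 13.1 kcal/mol with the median added gives 12.3 kcal/mol, 0.4 kcal/mol from the 12.7 kcal/mol at B3LYP-D3(BJ)/def2-SVP: within that allowance; without the median added the miss is 0.4 kcal/mol; this step is itself among the 66 steps counted.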